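I look at the drawing first: `CC(C)(C)[C:8]1=[C:6](C)[CH2:9]S[CH2:4]1>>CC(C)(C)[c:8]1[c:6](C)[cH:9]s[cH:4]1.[H][H]`. C4 and C9 each carry a hydrogen that leaves, and both carbons are bonded to the sulfur. C8 stands next to C4 and bears the tert-butyl group. C6 stands next to C9 and bears the methyl group. Neither group sits on a carbon that gives up a hydrogen. H4-H9 forms. C9-H9 and H4-C4 break. The product ring is a thiophene.

The step drawn here, read from left to right, is a loss of dihydrogen from a five-membered ring (a 1,4-elimination across the ring).

Before any number, I ask what one would expect from these structures. The forecaster reasoned that the two alkyl groups would shift neither the barrier nor the reaction energy much. The forecaster argued that both carbon-hydrogen bonds would have to stretch while the two hydrogens came together over the ring. It pictured a tight arrangement with the sulfur holding C4 and C9 at a fixed separation. It judged that motion to be geometrically demanding. The forecaster expected a gain from forming the aromatic sulfur ring. That gain should be offset by trading two carbon-hydrogen bonds for one hydrogen-hydrogen bond and one further carbon-carbon pi bond. It expected the step to be uphill on balance.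

Now the height. I fix the convention first. Unless something else is named, an energy here is an electronic energy at ωB97M-V/def2-TZVP on geometries from B3LYP-D3(BJ)/def2-SVP in the gas phase and a barrier is counted from the reactant at its lowest located minimum. The calculation finds a 61.4 kcal/mol barrier above the reactant at its lowest located minimum, in electronic energy at ωB97M-V/def2-TZVP//B3LYP-D3(BJ)/def2-SVP in the gas phase. As for that climb, the blind forecast of 46.0 kcal/mol for the barrier in electronic energy above the reactant at its lowest located minimum at ωB97M-V/def2-TZVP//B3LYP-D3(BJ)/def2-SVP in the gas phase lies 15.4 kcal/mol under the calculated value.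

I go through the kinds of energy one at a time. Zero-point energy is the vibrational energy a molecule keeps even in its lowest vibrational state. With that term in, I have a 56.6 kcal/mol barrier above the reactant at its lowest located minimum, in electronic energy with zero-point energy at ωB97M-V/def2-TZVP//B3LYP-D3(BJ)/def2-SVP in the gas phase. Enthalpy is next, and I write down a 56.1 kcal/mol barrier above the reactant at its lowest located minimum, in enthalpy at ωB97M-V/def2-TZVP//B3LYP-D3(BJ)/def2-SVP in the gas phase. Free energy follows, and I note a 58.2 kcal/mol barrier above the reactant at its lowest located minimum, in free energy (harmonic, 1 atm) at ωB97M-V/def2-TZVP//B3LYP-D3(BJ)/def2-SVP in the gas phase. I change the standard state and hold a 58.2 kcal/mol barrier above the reactant at its lowest located minimum, in free energy (harmonic, 1 M) at ωB97M-V/def2-TZVP//B3LYP-D3(BJ)/def2-SVP in the gas phase. Now the low modes, where I take a 57.5 kcal/mol barrier above the reactant at its lowest located minimum, in free energy (low modes after Grimme, 1 atm) at ωB97M-V/def2-TZVP//B3LYP-D3(BJ)/def2-SVP in the gas phase. Once again I change the standard state and reach a 57.5 kcal/mol barrier above the reactant at its lowest located minimum, in free energy (low modes after Grimme, 1 M) at ωB97M-V/def2-TZVP//B3LYP-D3(BJ)/def2-SVP in the gas phase.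

Next, the starting point of the count. One molecule goes in, so I look at the end of the path itself. From there I read a 61.4 kcal/mol barrier above the minimum at the reactant end of the path, in electronic energy at ωB97M-V/def2-TZVP//B3LYP-D3(BJ)/def2-SVP in the gas phase.

Now, where the step leads. The step shows a 12.8 kcal/mol reaction energy between the minima at the two ends of the path, in electronic energy at ωB97M-V/def2-TZVP//B3LYP-D3(BJ)/def2-SVP in the gas phase. I note a 12.6 kcal/mol reaction energy between the minima at the two ends of the path, in electronic energy at B3LYP-D3(BJ)/def2-SVP in the gas phase. I also take a 14.3 kcal/mol reaction energy between the separate, relaxed molecules of the two sides, in electronic energy at ωB97M-V/def2-TZVP//B3LYP-D3(BJ)/def2-SVP in the gas phase. The blind forecast of 12.0 kcal/mol for the reaction energy in electronic energy between the separate, relaxed molecules of the two sides at ωB97M-V/def2-TZVP//B3LYP-D3(BJ)/def2-SVP in the gas phase lies 2.3 kcal/mol under the calculated value.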